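`C[C:8](=[O:5])[C@@H:7](c1ccncc1)[SiH3:9]>>C/[C:8]([O:5][SiH3:9])=[CH:7]\c1ccncc1`

`C[C:8](=[O:5])[C@H:7](C1CCCC1)[SiH3:9]>>C/[C:8]([O:5][SiH3:9])=[CH:7]\C1CCCC1`

Each of the two reactions drawn here, read from left to right, is a 1,3-shift of a silyl group from carbon to oxygen.

The single change between the two structures is the group on C7: a 4-pyridyl ring in the 4-pyridyl member, a cyclopentyl ring in the cyclopentyl member. The remaining atoms of the two drawings are the same. Each reactant is a methyl ketone in which the carbonyl carbon C8 bears a methyl group, the oxygen O5 and the carbon C7. C7 is a stereocentre that carries one hydrogen, a silyl group through Si9, and the varied ring. The 4-pyridyl ring has six members, one of them a nitrogen, and is joined to C7 through the carbon opposite that nitrogen. The cyclopentyl ring is a saturated ring of five carbons, joined to C7 through one of them. In both reactions the Si9-O5 bond forms and the Si9-C7 bond breaks, while C7-C8 rises to a double bond and C8-O5 drops to a single bond. The varied group is thus attached directly to a reacting atom, and it stays on C7 throughout. Each product is a silyl enol ether, with silicon on O5 and the ring on the alkene carbon C7.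

The geometries come from the gas phase for both media; both members' barriers are counted from the reactant at its lowest located minimum; electronic energy and the level B3LYP-D3(BJ)/def2-SVP apply to every barrier here; at 1.0 kcal/mol or less a gap counts as too close to call.

The barriers in the gas phase are 26.4 kcal/mol for the 4-pyridyl member and 30.2 kcal/mol for the cyclopentyl member; the 4-pyridyl member's is the lower by 3.8 kcal/mol.

The 4-pyridyl member's barrier stands at 26.1 kcal/mol and the cyclopentyl member's at 30.3 kcal/mol in a conductor-like polarizable continuum model of acetonitrile, a gap of 4.2 kcal/mol with the 4-pyridyl member as the lower.

Going from the gas phase to the conductor-like model of acetonitrile, the barrier of the 4-pyridyl member moves by -0.3 kcal/mol, that of the cyclopentyl member by +0.1 kcal/mol; the gap, the cyclopentyl member's barrier less the 4-pyridyl member's, goes from +3.8 kcal/mol to +4.2 kcal/mol: a move of 0.4 kcal/mol.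

Over 196 counted pairs, made of 185 reactions of this class, the sizes of the moves have these medians: 0.8 kcal/mol for a barrier, 0.5 kcal/mol for a gap; for eight of ten gaps the move is 0.9 kcal/mol or less; where the gap is called in the gas phase, in 127 pairs, the order holds in the conductor-like model of acetonitrile in 114, turns in none and is too close to call in 13; this pair is one of those counted.

Turning to a further pair of the class, carry the gap over from the gas phase to the conductor-like model of acetonitrile unchanged and allow 0.9 kcal/mol, which covers eight cases of ten; a single barrier moves further, though by less than twice as much: 0.8 kcal/mol in the median against 0.5 kcal/mol; these numbers are on the change of medium alone, not on how true the continuum model is.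

The gap of this pair moves by 0.4 kcal/mol, which lies within the 0.9 kcal/mol that covers eight cases of ten; and the order stands: the lower barrier is the 4-pyridyl member's in the gas phase and in the conductor-like model of acetonitrile.

How often such an estimate holds was counted on some computed cases of the class; for further cases it may hold less often.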